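In `CC(C)C[C:4]#[CH:7].C[S:9][OH:1]>>CC(C)C/[CH:4]=[CH:7]/[S@@:9](C)=[O:1]` I must make C4-H1 and C7-S9, and I must break O1-H1. That is two bonds to form and one to break. I read the atoms. C7 is the end of the alkyne and carries its own hydrogen. C4 carries the branched chain. S9 holds a methyl group and O1, and H1 sits on O1. On the right, S9 stands on C7 and still holds its methyl group and O1. The former H1 now stands on C4. C4-C7 is drawn triple on the left and double on the right, and O1-S9 goes from single to double. As drawn, from left to right, this step is a syn addition of a sulfenic acid to an alkyne over five centres, giving the vinyl sulfoxide.

I fix the geometries now. The saddle point and the minima on both sides were optimised at B3LYP-D3(BJ)/def2-SVP, in the gas phase. Three things are open. How high is the saddle point? What energy belongs to the whole step? How far do these numbers differ from level to level?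

Unless something else is named, barriers are counted from the separated molecules and given in electronic energy, in the gas phase, at B3LYP-D3(BJ)/def2-SVP. I begin at the geometry's own level. Here the calculation gives a barrier of 10.6 kcal/mol at B3LYP-D3(BJ)/def2-SVP in the gas phase, in electronic energy, above the separated molecules. The step as a whole carries a -25.0 kcal/mol reaction energy at B3LYP-D3(BJ)/def2-SVP in the gas phase, in electronic energy, between the separate, relaxed molecules of the two sides.

Two levels remain, and I take them one at a time. I stay on the same geometries throughout. I change the basis set now and keep the rest of the name. Single points at this next level yield a barrier of 12.1 kcal/mol at B3LYP-D3(BJ)/def2-TZVP//B3LYP-D3(BJ)/def2-SVP in the gas phase, in electronic energy, above the separated molecules. For the whole step I get a -31.6 kcal/mol reaction energy at B3LYP-D3(BJ)/def2-TZVP//B3LYP-D3(BJ)/def2-SVP in the gas phase, in electronic energy, between the separate, relaxed molecules of the two sides. I write down the shift: with B3LYP-D3(BJ)/def2-SVP as the reference, B3LYP-D3(BJ)/def2-TZVP//B3LYP-D3(BJ)/def2-SVP gives a barrier, counted from the separated molecules, that is 1.5 kcal/mol higher, in electronic energy in the gas phase.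

Now I keep that basis set and change the rest of the name. Single points at the remaining level yield a barrier of 15.9 kcal/mol at ωB97X-D/def2-TZVP//B3LYP-D3(BJ)/def2-SVP in the gas phase, in electronic energy, above the separated molecules. For the whole step I note a -31.9 kcal/mol reaction energy at ωB97X-D/def2-TZVP//B3LYP-D3(BJ)/def2-SVP in the gas phase, in electronic energy, between the separate, relaxed molecules of the two sides. One shift remains: with B3LYP-D3(BJ)/def2-SVP as the reference, ωB97X-D/def2-TZVP//B3LYP-D3(BJ)/def2-SVP gives a barrier, counted from the separated molecules, that is 5.3 kcal/mol higher, in electronic energy in the gas phase.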